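Where between reactants and product does the transition state of this step lie, and how high does it stand? The reaction as drawn is `FC(F)(F)/[CH:3]=[CH:2]/[CH:6]=[CH2:8].C[C:5](C)=[CH:4][N+](=O)[O-]>>C[C:5]1(C)[CH2:8][CH:6]=[CH:2][C@@H:3](C(F)(F)F)[C@@H:4]1[N+](=O)[O-]`. As drawn, from left to right, this step is a Diels-Alder reaction. Reading the labels, partner A is `[CH2:8]=[CH:6]/[CH:2]=[CH:3]/C(F)(F)F`, which bears C2, C3, C6 and C8, and partner B is `C[C:5](C)=[CH:4][N+](=O)[O-]`, which bears C4 and C5. In partner A, C8 is a methylene end and C3, the other end of the chain, carries the trifluoromethyl group. In partner B, C5 carries two methyl groups and C4 carries the nitro group. Two bonds form, C8-C5 and C3-C4, and a ring of six carbons closes. C8-C5 joins the methylene end to the carbon with the two methyl groups, and C3-C4 joins the carbon with the trifluoromethyl group to the carbon with the nitro group. In the same step C6-C2 gains double-bond character, and C8-C6, C2-C3 and C5-C4 each drops to a single bond. Do the two new bonds differ in length at the transition state, and which partner gives up electrons on the way there?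

At the transition state the reacting atoms form a ring of six atoms, and the arrangement is exo, with the nitro group as the reference group. Along the calculated path, the path runs in one stage. At the saddle point, C8-C5 at the transition state, 2.20 Å, is shorter than C3-C4, 2.34 Å. The same two bonds reach C8-C5 measuring 1.54 Å at the product end of the path and C3-C4 measuring 1.55 Å. How far has each bond travelled? Bond orders are Wiberg bond orders in the IAO basis and charges are IAO charges, at B3LYP-D3(BJ)/def2-SVP. Within partner A, the calculation has C6-C2 with a bond order of 1.36 at the transition state, C8-C6 with a bond order of 1.50 and C2-C3 with a bond order of 1.51. Partner B holds C5-C4 with a bond order of 1.41. C8-C5 has covered 37% of the way to its product bond order, and C3-C4 has covered 31% of the way to its product bond order. The two forming bonds have made 34% of their change in bond order on average, and the transition state is early.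

How high is this point? Unless the sentence names something else, read every energy as electronic energy with zero-point energy at M06-2X/def2-TZVP on geometries from B3LYP-D3(BJ)/def2-SVP in the gas phase and every barrier as measured from the separated molecules. The climb comes out as a 23.6 kcal/mol barrier above the separated molecules, in electronic energy with zero-point energy at M06-2X/def2-TZVP//B3LYP-D3(BJ)/def2-SVP in the gas phase. What does bending each partner into shape cost, and what does their interaction return? The 19.6 kcal/mol of electronic energy to distort partner A, the 17.0 kcal/mol of electronic energy to distort partner B and the electronic interaction energy of -21.6 kcal/mol between them add up to the barrier of 15.0 kcal/mol in electronic energy above the separated molecules at B3LYP-D3(BJ)/def2-SVP in the gas phase. Which partner gives up electrons? Partner A has given up 0.04 e of charge at the transition state, and partner B has taken up 0.04 e of charge at the transition state. On the orbital side, the gap from the HOMO of partner B to the LUMO of partner A at B3LYP-D3(BJ)/def2-SVP, 6.0 eV, is larger than the gap from the HOMO of partner A to the LUMO of partner B at B3LYP-D3(BJ)/def2-SVP, 4.9 eV. Where does the step end? The calculation places the end at a reaction energy of -39.5 kcal/mol between the separate, relaxed molecules of the two sides, in electronic energy with zero-point energy at M06-2X/def2-TZVP//B3LYP-D3(BJ)/def2-SVP in the gas phase.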